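Bonds to make and break, straight off the drawing `[BH3-:9][NH3+:3].C1C[C:8](=[O:7])CCO1>>[BH2:9][NH2:3].C1C[CH:8]([OH:7])CCO1`: H3-O7 and H9-C8 form, H3-N3 and B9-H9 break. Take the left side of the arrow. The reagent `[BH3-:9][NH3+:3]` is ammonia borane: boron B9 bonded to nitrogen N3, with three hydrogens on each. B9 carries a formal minus and N3 a formal plus. Of those six hydrogens, the two that move are called H9 on B9 and H3 on N3. The other reagent, `[O:7]=[C:8]1CCOCC1`, is a ketone in a six-membered ring of five carbons and one oxygen. C8 is the carbonyl carbon and O7 its oxygen. On each side C8 is joined to a methylene, and each of those to a second methylene that ends at the ring oxygen. None of the bonds of that ring oxygen changes as drawn.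

Now the right side of the arrow. The product `[OH:7][CH:8]1CCOCC1` is the alcohol of the same ring: C8 bears the former H9 and keeps O7, and O7 bears the former H3. C8-O7 drops to a single bond. The other product, `[BH2:9][NH2:3]`, keeps B9 joined to N3, with two hydrogens left on each, and both products are drawn neutral. Each named hydrogen crosses from the boron-nitrogen unit to the carbonyl unit: H9 from B9 to C8, H3 from N3 to O7. One hydrogen lands at each end of the carbonyl, and both transfers belong to the same step, with one saddle point between a minimum on each side. Every labelled atom has a bond that changes. How high is that saddle point, and how far does its height differ from one setting to the next?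

Each number in a solvent rests on single points at the gas-phase geometries, in electronic energy at B3LYP-D3(BJ)/def2-SVP, and is set against the gas phase; the barrier is counted from the complex of the two partners; up to 0.5 kcal/mol counts as about the same. The calculation gives a barrier of 13.0 kcal/mol in the gas phase. The conductor-like model raises the barrier by 3.4 kcal/mol in acetonitrile and raises it by 1.9 kcal/mol in toluene. SMD raises the barrier by 5.1 kcal/mol in acetonitrile and raises it by 2.5 kcal/mol in toluene. The two continuum models part most for acetonitrile: SMD gives a barrier 1.7 kcal/mol higher than the conductor-like model. By charge is meant the IAO charge. The named atoms are boron B9 with its H9, nitrogen N3 with its H3, and the carbonyl carbon C8 with the carbonyl oxygen O7; at them H3-N3 and B9-H9 break, H3-O7 and H9-C8 form, and C8-O7 drops to a single bond. Signs aside, the named atoms bear about as much charge at the transition state as at the reactant end of the path: within 0.10 e. Of every 100 of the 8,461 steps computed alike whose named atoms bear about as much charge, signs aside, at the transition state, within 0.10 e, acetonitrile in the conductor-like model lowers the barrier in 54, leaves it about the same in 33 and raises it in 13: this step is one of the 13 with the higher barrier; in SMD acetonitrile raises this step's barrier.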